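We put the step on the board: `O=C1c2ccccc2C(=O)N1Cc1cn(-c2ccc(Cl)c(C[OH:6])c2Cl)nn1.CC(C)[C:1](=O)[n+:5]1ccc(N2CCCC2)cc1.CC(C)[C:2](=O)[O-:4]>>CC(C)[C:1](=O)[O:6]Cc1c(Cl)ccc(-n2cc(CN3C(=O)c4ccccc4C3=O)nn2)c1Cl.CC(C)[C:2](=O)[OH:4].c1c[n:5]ccc1N1CCCC1`.

The forecaster pictured O6 attacking C1 with the isobutyrate taking H6 through O4 and the pyridine leaving. The forecaster had the structures, the changing bonds, the method and the questions, and no number. In the gas phase the forecaster expected the reactants to sit as a tight ion pair. That contact should be strongly stabilising and would have to be partly reorganised. Charge separation should stay limited since the carboxylate would stay near the cation as it pulled the proton. The forecaster reasoned that the pyrrolidino group would stabilise the cation and make the acyl group somewhat less electrophilic. The pyridine should remain a good leaving group once the carbonyl pyramidalised. The branching of the isobutyryl group should raise the barrier slightly. The forecaster judged that the two ortho chlorines would add a little hindrance and make the alcohol slightly more acidic. The forecaster concluded with a single figure for the barrier.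

What would all of that mean for the lengths at the saddle point? The forecaster reasoned that the alcohol would become a competent nucleophile only once its proton was substantially transferred. H6 should therefore sit closer to O4 than to O6. The forecaster reasoned that the weak bond from C1 to the cationic ring would loosen as oxygen electron density arrived. C1-N5 should be clearly stretched from its value in the reactant.

Now we turn to the calculation. The drawing shows an acyl transfer from an acyl pyridinium ion to an alcohol, with a carboxylate taking the proton. Both energies and geometries were computed with a neural network potential, OrbMol v2. The potential approximates ωB97M-V/def2-TZVPD. The electronic energies were corrected by a small network trained on similar steps at the potential's target DFT level. The zero is the path's first minimum, in gas-phase electronic energy; at the reactant end the molecules lie together as one complex.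

How high is the step? For these three partners the calculation gives a barrier of 4.9 kcal/mol. The blind forecast of 12.0 kcal/mol for the barrier was 7.1 kcal/mol too high. Next on the board we write a reaction energy that comes to -17.0 kcal/mol from one end of the path to the other, the products staying together as one complex. The barrier is counted from one conformer and arrangement of the partners, and a lower one is not ruled out.

Let us go through the bonds one at a time. On the board O6-C1 and H6-O4 form, while C1-N5 and O6-H6 break. The bond orders are Wiberg's, computed with GFN2-xTB.

We take the new bond to the carbonyl carbon. The saddle point shows O6-C1 of length 2.02 Å at the saddle with a bond order of 0.27 for O6-C1. In the product we find O6-C1 at 1.36 Å at the product end of the path.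

Now the proton between the two oxygens. We read O6-H6 at 1.00 Å at the path's start. The saddle point has O6-H6 measuring 1.20 Å at the transition state with a bond order of 0.41 for O6-H6. On the receiving side the same structure shows a bond order of 0.43 for H6-O4 and H6-O4 at 1.21 Å in the transition state. The guess of 1.10 Å for H6-O4 was 0.11 Å too short. In the product we find an H6-O4 length of 0.98 Å at the product end of the path. Within the isobutyrate the calculation returns a bond order of 1.34 for C2-O4 at the saddle point.

Last on the board is the bond to the ring nitrogen. Here we read C1-N5 at 1.47 Å at the path's reactant end. The transition state shows a bond order of 0.83 for C1-N5 at the transition state and C1-N5 at 1.52 Å in the transition structure. The forecast of 1.82 Å for C1-N5 ended up 0.30 Å too long. The electronic energies contain no zero-point energy, and a hydrogen moves in this step. The path ends with the pyridine off the carbon, and a shallow adduct in between cannot be ruled out at the reference level.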